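`Clc1ccc([N:8]=[N+:2]=[N-:1])cc1.C1C[CH:6]=[CH:7]O1`

Start with a ring of five atoms: N8, N2, N1, C7 and C6. Here they are in the step as drawn: `Clc1ccc([N:8]=[N+:2]=[N-:1])cc1.C1C[CH:6]=[CH:7]O1>>Clc1ccc([N:8]2[N:2]=[N:1][C@@H:7]3OCC[C@H:6]23)cc1`. What must change in that ring? N8 of the azide carries the chlorinated aryl ring, and N1 is its terminal nitrogen. C6 and C7 are the two alkene carbons of the partner, and C7 is the one bonded to the ring oxygen. Two bonds form, N8-C6 and N1-C7. N8-N2 drops to a single bond, and C6-C7 drops to a single bond.

The step drawn here, read from left to right, is a 1,3-dipolar cycloaddition of an azide to an alkene.

Now ask two plain questions. How high is the barrier? And when you quote it, what exactly are you quoting? Here is the convention: the setting, unless another is named: electronic energy, ωB97M-V/def2-TZVP//B3LYP-D3(BJ)/def2-SVP, the gas phase, with a barrier measured from the separated molecules. In those terms the step has a barrier that comes to 19.9 kcal/mol above the separated molecules, in electronic energy at ωB97M-V/def2-TZVP//B3LYP-D3(BJ)/def2-SVP in the gas phase.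

Let's walk through the kinds of energy, one at a time. Bring in zero-point energy, and the step has a barrier that comes to 20.9 kcal/mol above the separated molecules, in electronic energy with zero-point energy at ωB97M-V/def2-TZVP//B3LYP-D3(BJ)/def2-SVP in the gas phase. What about enthalpy? There the calculation has a barrier that comes to 20.2 kcal/mol above the separated molecules, in enthalpy at ωB97M-V/def2-TZVP//B3LYP-D3(BJ)/def2-SVP in the gas phase. Next comes free energy, where you meet a barrier that comes to 33.9 kcal/mol above the separated molecules, in free energy (harmonic, 1 atm) at ωB97M-V/def2-TZVP//B3LYP-D3(BJ)/def2-SVP in the gas phase.

What do you do with the soft vibrations? The treatment of low modes after Grimme gives each vibration an entropy between that of a harmonic oscillator and that of a free rotor, closer to the rotor the softer the vibration, while zero-point energy and enthalpy stay harmonic. With that treatment the step has a barrier that comes to 34.7 kcal/mol above the separated molecules, in free energy (low modes after Grimme, 1 atm) at ωB97M-V/def2-TZVP//B3LYP-D3(BJ)/def2-SVP in the gas phase. Now switch the standard state. The harmonic treatment then gives a barrier that comes to 32.0 kcal/mol above the separated molecules, in free energy (harmonic, 1 M) at ωB97M-V/def2-TZVP//B3LYP-D3(BJ)/def2-SVP in the gas phase, and the treatment after Grimme gives a barrier that comes to 32.8 kcal/mol above the separated molecules, in free energy (low modes after Grimme, 1 M) at ωB97M-V/def2-TZVP//B3LYP-D3(BJ)/def2-SVP in the gas phase.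

From where are you counting, though? So far, every number has started from the separated molecules. The two partners also form a complex, and you can start there instead. From that complex the step has a barrier that comes to 26.2 kcal/mol above the complex of the two partners, in electronic energy at ωB97M-V/def2-TZVP//B3LYP-D3(BJ)/def2-SVP in the gas phase. In free energy, the same start gives a barrier that comes to 29.2 kcal/mol above the complex of the two partners, in free energy (harmonic, 1 atm) at ωB97M-V/def2-TZVP//B3LYP-D3(BJ)/def2-SVP in the gas phase. With the low modes after Grimme, you find a barrier that comes to 28.1 kcal/mol above the complex of the two partners, in free energy (low modes after Grimme, 1 atm) at ωB97M-V/def2-TZVP//B3LYP-D3(BJ)/def2-SVP in the gas phase.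

How far apart do the two zeros lie? Set the two counts side by side. Counted from the complex of the two partners the barrier in electronic energy at B3LYP-D3(BJ)/def2-SVP in the gas phase is 8.1 kcal/mol higher than counted from the separated molecules. Keep basis-set superposition in mind: with a double-zeta basis, partners that sit close use each other's basis functions, so the complex and the saddle point both come out a few kcal/mol too low relative to the separated molecules.

And where does the step lead? The path shows a reaction energy that comes to -27.7 kcal/mol between the minima at the two ends of the path, in electronic energy at ωB97M-V/def2-TZVP//B3LYP-D3(BJ)/def2-SVP in the gas phase. The geometry method gives a reaction energy that comes to -22.9 kcal/mol between the minima at the two ends of the path, in electronic energy at B3LYP-D3(BJ)/def2-SVP in the gas phase.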